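One bond has to be made and two broken in `C[C:11]1=[CH:3][CH2:4][C:1](c2ccc(C#N)cc2)=[CH:9][CH2:7]1>>C[c:11]1[cH:3][cH:4][c:1](-c2ccc(C#N)cc2)[cH:9][cH:7]1.[H][H]`: H4-H7 forms, while H4-C4 and C7-H7 break.

The step drawn here, read from left to right, is a loss of dihydrogen from a cyclohexa-1,4-diene to an arene.

What does the reactant hold? Its six-membered carbon ring runs from C11 through C3, C4, C1, C9 and C7 back to C11. Double bonds join C11 to C3 and C1 to C9. The other four ring bonds are drawn single.

Where do the two departing hydrogens sit? C4 and C7 are the two methylene carbons of the ring. C4 bears H4 and one further hydrogen, and C7 bears H7 and one further hydrogen. Two ring atoms separate C4 from C7 on either path around the ring: C3 and C11 on one, C1 and C9 on the other.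

What else sits at the ring atoms? C11 bears a methyl group. C1 bears a cyanophenyl group, a separate benzene ring with its cyano group para to the link. C3 and C9 each bear one hydrogen. No bond of the methyl group or of the cyanophenyl group stands among the changes.

What becomes of the ring bonds? C4-C3, C4-C1, C11-C7 and C7-C9 each gain double-bond character. C3-C11 and C9-C1, the double bonds of the reactant, drop in bond order.

What is new in the products? The six-membered ring of `C[c:11]1[cH:3][cH:4][c:1](-c2ccc(C#N)cc2)[cH:9][cH:7]1` is now a benzene ring, in which C4 and C7 each bear one hydrogen. H4 and H7 leave, bonded to each other, as `[H][H]`.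

Electronic energies in the gas phase, barriers from the reactant at its lowest located minimum; both levels on geometries from B3LYP-D3(BJ)/def2-SVP.

The barrier of this step: 48.7 kcal/mol at B3LYP/def2-SVP; 46.4 kcal/mol at B3LYP-D3(BJ)/def2-SVP; the move, -2.3 kcal/mol.

In its class, 73 steps computed alike, the same change comes to -2.3 kcal/mol in the median and to between -2.5 kcal/mol and -1.8 kcal/mol in eight of ten: this step lies inside that span.

The barrier at B3LYP/def2-SVP with the class's median added came within 0.5 kcal/mol of the barrier at B3LYP-D3(BJ)/def2-SVP in eight of ten or more of these steps: allow for as much on a next step of the class.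

For this step too the sum came within the allowance: 46.4 kcal/mol, 0.0 kcal/mol from its barrier at B3LYP-D3(BJ)/def2-SVP.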